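`CC(C)[C:7](C)=[C:9]=O.FC[CH:2]=[O:3]`

C7 carries a methyl group and an isopropyl group and is double-bonded to C9, the central carbon of the ketene. C2 is the aldehyde carbon: it bears a hydrogen and a fluoromethyl group and is double-bonded to O3. The reaction as drawn is `CC(C)[C:7](C)=[C:9]=O.FC[CH:2]=[O:3]>>CC(C)[C@@:7]1(C)[C:9](=O)[O:3][C@@H:2]1CF`.

The step drawn here, read from left to right, is a [2+2] cycloaddition of a ketene with a carbonyl compound to a beta-lactone.

What changes between the two sides? The new bonds are C7-C2 and C9-O3, while C7-C9 drops to a single bond and C2-O3 drops to a single bond. The product is drawn with a four-membered ring.

What would one expect of the climb from the structures alone? The forecaster reasoned that the fluoromethyl group would make C2 more electrophilic and so help the new carbon-carbon bond. It reasoned that the two alkyl groups on C7 would raise the barrier, the branched isopropyl group above all. The forecaster assumed that no catalyst would polarize the aldehyde, and that the step should pay for that absence in its barrier.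

And the far end of the step? The forecaster reasoned that consuming a ketene would be favourable, and that the four-membered ring would eat much of that gain. It expected the substitution at C7 to take a share of the gain as well.

How high is the barrier, then? Barriers are counted from the separated molecules; unless something else is named they are given in electronic energy, in the gas phase, at ωB97M-V/def2-TZVP//B3LYP-D3(BJ)/def2-SVP. The calculation arrives at a 23.0 kcal/mol barrier in electronic energy above the separated molecules at ωB97M-V/def2-TZVP//B3LYP-D3(BJ)/def2-SVP in the gas phase. The blind forecast of 28.0 kcal/mol for the barrier in electronic energy above the separated molecules at ωB97M-V/def2-TZVP//B3LYP-D3(BJ)/def2-SVP in the gas phase lies 5.0 kcal/mol over the calculated value.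

Does that number stay put from one level to the next? On the geometries optimised at B3LYP-D3(BJ)/def2-SVP, the saddle point's and those of the minima on both sides, the barrier in electronic energy above the separated molecules in the gas phase comes to 19.2 kcal/mol at B3LYP-D3(BJ)/def2-SVP, 25.6 kcal/mol at B3LYP/6-31G(d), 20.5 kcal/mol at M06-2X/6-31G(d), 22.1 kcal/mol at ωB97X-D/def2-SVP and 23.0 kcal/mol at ωB97M-V/def2-TZVP.

Each of these can also be read against the level of the geometries themselves. For the first comparison, set against B3LYP-D3(BJ)/def2-SVP, B3LYP/6-31G(d)//B3LYP-D3(BJ)/def2-SVP raises the barrier, counted from the separated molecules, by 6.4 kcal/mol, both in electronic energy in the gas phase. Next, set against B3LYP-D3(BJ)/def2-SVP, M06-2X/6-31G(d)//B3LYP-D3(BJ)/def2-SVP raises the barrier, counted from the separated molecules, by 1.3 kcal/mol, both in electronic energy in the gas phase. The third comparison runs the same way: set against B3LYP-D3(BJ)/def2-SVP, ωB97X-D/def2-SVP//B3LYP-D3(BJ)/def2-SVP raises the barrier, counted from the separated molecules, by 2.8 kcal/mol, both in electronic energy in the gas phase.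

What does a surrounding continuum do to the saddle point? Going from the gas phase to a conductor-like polarizable continuum model of acetonitrile at B3LYP-D3(BJ)/def2-SVP, in electronic energy, moves the barrier, counted from the separated molecules, by 0.6 kcal/mol, which counts as about the same. With the second model of that solvent, going from the gas phase to the SMD (solvation model based on density) continuum model of acetonitrile at B3LYP-D3(BJ)/def2-SVP, in electronic energy, moves the barrier, counted from the separated molecules, by 0.9 kcal/mol, which counts as about the same. Turning to the other solvent, going from the gas phase to a conductor-like polarizable continuum model of toluene at B3LYP-D3(BJ)/def2-SVP, in electronic energy, moves the barrier, counted from the separated molecules, by 0.3 kcal/mol, which counts as about the same. In the remaining model, going from the gas phase to the SMD (solvation model based on density) continuum model of toluene at B3LYP-D3(BJ)/def2-SVP, in electronic energy, raises the barrier, counted from the separated molecules, by 1.1 kcal/mol.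

Where does the step lead? The path ends at a -31.4 kcal/mol reaction energy in electronic energy between the minima at the two ends of the path at ωB97M-V/def2-TZVP//B3LYP-D3(BJ)/def2-SVP in the gas phase. The geometry's own level gives a -28.3 kcal/mol reaction energy in electronic energy between the minima at the two ends of the path at B3LYP-D3(BJ)/def2-SVP in the gas phase. The two sides as free molecules show a -37.7 kcal/mol reaction energy in electronic energy between the separate, relaxed molecules of the two sides at ωB97M-V/def2-TZVP//B3LYP-D3(BJ)/def2-SVP in the gas phase. The blind forecast of -20.0 kcal/mol for the reaction energy in electronic energy between the separate, relaxed molecules of the two sides at ωB97M-V/def2-TZVP//B3LYP-D3(BJ)/def2-SVP in the gas phase lies 17.7 kcal/mol over the calculated value.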